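Bromo member: `C[C:6](C)=[CH:10]Br.Fc1cc(F)cc([C:5](=[O:3])[O:2][OH:7])c1>>C[C:6]1(C)[C@H:10](Br)[O:7]1.Fc1cc(F)cc([C:5]([OH:3])=[O:2])c1`

Nitro member: `C[C:6](C)=[CH:10][N+](=O)[O-].Fc1cc(F)cc([C:5](=[O:3])[O:2][OH:7])c1>>C[C:6]1(C)[C@@H:10]([N+](=O)[O-])[O:7]1.Fc1cc(F)cc([C:5]([OH:3])=[O:2])c1`

Read from left to right, both reactions drawn here are of one class: each is an epoxidation of an alkene by a peracid (the Prilezhaev reaction).

Both members share the oxidant and the carbon frame of the alkene. The oxidant is a peracid built on a benzene ring with two fluorine atoms. Its C5 carries the carbonyl oxygen O3 and the peroxy chain, in which O2 is bonded to O7 and O7 to H7. In the alkene, C6 carries two methyl groups, and C10 carries one hydrogen and the group that varies.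

The bond changes are the same in both members. O7 passes to the alkene: C6-O7 and C10-O7 form, and O7-O2 breaks. C6-C10 drops to a single bond. H7 stays with the peracid part, where O7-H7 breaks and H7-O3 forms. In that part, O2-C5 rises to a double bond and C5-O3 drops to a single bond.

The one group that is changed is bonded directly to C10: a bromine atom in the bromo member, a nitro group in the nitro member, attached through its nitrogen. C10 is itself a reacting atom, gaining a bond to O7, and the group stays on it throughout.

Each member gives an epoxide, a three-membered ring of two carbons and one oxygen. The two methyl groups stay on C6. The second product, the same in both members, is the difluorobenzoic acid, with O2 as its carbonyl oxygen and the former H7 on O3.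

No lower barrier is named where the two lie within 1.0 kcal/mol; for either member a barrier is the height above the separated molecules; the geometries come from B3LYP-D3(BJ)/def2-SVP for both kinds of energy, the harmonic frequencies from the same level; the level and the medium stay the same throughout: B3LYP-D3(BJ)/def2-SVP, in the gas phase; to get the zero-point-corrected energy, the harmonic vibrations' zero-point energy is added to the electronic energy. In electronic energy the barrier is 10.4 kcal/mol for the bromo member and 14.1 kcal/mol for the nitro member; the bromo member's is the lower by 3.7 kcal/mol. The bromo member comes to a barrier of 10.0 kcal/mol in the zero-point-corrected energy, the nitro member to one of 13.4 kcal/mol: the two lie 3.4 kcal/mol apart, and the bromo member has the lower barrier. From electronic energy to the zero-point-corrected energy the bromo member's barrier moves by -0.4 kcal/mol and the nitro member's by -0.7 kcal/mol; taken as the nitro member's barrier less the bromo member's, the gap is +3.7 kcal/mol in electronic energy and +3.4 kcal/mol in the zero-point-corrected energy, a move of 0.3 kcal/mol. For the 551 pairs counted in this class, which 404 reactions make up, the median size of a barrier's move is 0.2 kcal/mol, that of a gap's move 0.1 kcal/mol; 0.3 kcal/mol or less is the move of eight gaps in ten; the order that is called in electronic energy, in 390 pairs, stands in the zero-point-corrected energy in 380, is turned round in none and is too close to call in 10; this pair is among those counted. For a further pair of this class, the gap in electronic energy stands for the gap in the zero-point-corrected energy, give or take 0.3 kcal/mol in eight cases of ten; the barriers themselves move at least twice as far: 0.2 kcal/mol in the median against 0.1 kcal/mol; these numbers are on the change of the kind of energy alone, not on how true the harmonic treatment is. Here the gap moves by 0.3 kcal/mol, which is within the allowance of 0.3 kcal/mol; the pair's order holds: the bromo member has the lower barrier in electronic energy and in the zero-point-corrected energy.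

How often such an estimate holds was counted on some computed cases of the class; for further cases it may hold less often.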